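`c1ccc([C:7]#[N+:5][S-:2])cc1.C1CC1[C:9]#[CH:8]>>c1ccc(-[c:7]2[n:5][s:2][cH:8][c:9]2C2CC2)cc1`

`c1ccc([C:7]#[N+:5][S-:2])cc1.CCO[C:9]#[CH:8]>>CCO[c:9]1[c:7](-c2ccccc2)[n:5][s:2][cH:8]1`

Read from left to right, both reactions drawn here are of one class: each is a 1,3-dipolar cycloaddition of a nitrile sulfide to an alkyne.

Both reactions share one dipole, benzonitrile sulfide: a phenyl ring stands on C7, C7 is triple-bonded to N5, and N5 is bonded to S2, with the formal positive charge on N5 and the formal negative charge on S2. Both alkynes also share a terminal carbon, C8, which bears a hydrogen. In the cyclopropyl member and the ethoxy member alike, two bonds form, C7-C9 and S2-C8, and no bond breaks as drawn. The triple bonds C7-N5 and C9-C8 of the reactants end up as bonds of the new ring. The one change between the members is the group on C9, the internal alkyne carbon. In the cyclopropyl member that group is a three-membered carbon ring, joined through one of its ring carbons; in the ethoxy member it is an ethyl chain joined through oxygen. The changed group therefore stands directly on a reacting atom, the carbon that gains the new bond to C7. Each product is an isothiazole, a five-membered ring. That ring runs S2, N5, C7, C9, C8, with the phenyl ring on C7, the changed group on C9 and the hydrogen on C8.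

Either member's barrier starts from the separated molecules; each structure is the one optimised at B3LYP-D3(BJ)/def2-SVP, whatever the level of its energy; the kind of energy and the medium stay the same throughout: electronic energy, in the gas phase; which barrier is the lower is said only for gaps over 1.0 kcal/mol.

At B3LYP/def2-SVP one finds a barrier of 18.0 kcal/mol for the cyclopropyl member and of 15.8 kcal/mol for the ethoxy member; between the two lies a gap of 2.2 kcal/mol, the ethoxy member being the lower.

For the cyclopropyl member the barrier at B3LYP-D3(BJ)/def2-SVP is 8.8 kcal/mol, for the ethoxy member it is 8.5 kcal/mol; with 0.3 kcal/mol between the two, the barriers are too close to call.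

From B3LYP/def2-SVP to B3LYP-D3(BJ)/def2-SVP the cyclopropyl member's barrier moves by -9.2 kcal/mol and the ethoxy member's by -7.3 kcal/mol; the ethoxy member's barrier less the cyclopropyl member's makes a gap of -2.2 kcal/mol before the change and of -0.3 kcal/mol after, a move of 1.9 kcal/mol.

Among 343 counted pairs that 273 reactions of the class form, barriers move by 7.8 kcal/mol in the median, gaps by 0.3 kcal/mol, each taken without its sign; in eight of ten pairs the gap moves by 0.9 kcal/mol at most; of the 128 pairs whose gap is called at B3LYP/def2-SVP, the order at B3LYP-D3(BJ)/def2-SVP is the same in 87, the reverse in 10 and too close to call in 31; this pair is one of those counted.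

If a further pair of this class is in question, carry the gap over from B3LYP/def2-SVP to B3LYP-D3(BJ)/def2-SVP unchanged and allow 0.9 kcal/mol, which covers eight cases of ten; a single barrier is another matter: its median move, 7.8 kcal/mol, is at least twice the gap's, 0.3 kcal/mol; these numbers are on the change of level alone, not on how true either level is.

With 1.9 kcal/mol, the move of this pair's gap lies beyond the allowance of 0.9 kcal/mol; the order of the two is called at B3LYP/def2-SVP and too close to call at B3LYP-D3(BJ)/def2-SVP.

How often such an estimate holds was counted on some computed cases of the class; for further cases it may hold less often.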